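`COC(=O)[C:9](C)=[N+:5]=[N-:8].COC(OC)[C:2]#[CH:1]`

Two bonds have to be made in this step, C9-C1 and N8-C2, and the reaction as drawn is `COC(=O)[C:9](C)=[N+:5]=[N-:8].COC(OC)[C:2]#[CH:1]>>COC(=O)[C@@:9]1(C)[N:5]=[N:8][C:2](C(OC)OC)=[CH:1]1`. Start with the left-hand partner, `COC(=O)[C:9](C)=[N+:5]=[N-:8]`. C9 carries an ester group and a methyl group, and it is joined to N5, which in turn is joined to N8. N5 bears the formal plus charge and N8 the formal minus charge. The other partner is `COC(OC)[C:2]#[CH:1]`. C1 carries a hydrogen, C2 carries a carbon with two methoxy groups, and C1-C2 is drawn as a triple bond.

The step drawn here, read from left to right, is a 1,3-dipolar cycloaddition of a diazo compound to an alkyne.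

Now read the right-hand side, `COC(=O)[C@@:9]1(C)[N:5]=[N:8][C:2](C(OC)OC)=[CH:1]1`. C1 ends up bonded to C9, and N8 ends up bonded to C2. The new ring has five atoms, and it holds one nitrogen-nitrogen double bond and one carbon-carbon double bond. C9-N5 drops to a single bond in that drawing, and C1-C2 is a double bond there. C9 ends with four single bonds: to the ester group, the methyl group, N5 and C1.

The drawings leave open what the step costs and where the top of the path lies. Two ground rules for the numbers come next. Energies are given in electronic energy at B3LYP-D3(BJ)/def2-SVP in the gas phase and a barrier is counted from the complex of the two partners, unless something else is named. Bond orders are Wiberg bond orders in the IAO basis.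

The pairs to watch are C9 with C1 and N8 with C2. In the calculation, at 4% of the stretch of the path in which the bonds change, the electronic energy at B3LYP-D3(BJ)/def2-SVP in the gas phase is 13.8 kcal/mol above the complex of the two partners, with C9-C1 at 2.55 Å (bond order 0.07), N8-C2 at 2.55 Å (0.06).

How high is the top of the path? The calculation arrives at a barrier that comes to 20.9 kcal/mol above the complex of the two partners, in electronic energy at B3LYP-D3(BJ)/def2-SVP in the gas phase. Next to it stands a barrier that comes to 21.5 kcal/mol above the complex of the two partners, in electronic energy at ωB97M-V/def2-TZVP//B3LYP-D3(BJ)/def2-SVP in the gas phase.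

Where does the transition state lie? The transition state lies at 33% of the stretch of the path in which the bonds change.

How far have C9-C1 and N8-C2 come at that point? Early or late is judged here by the bond orders: on average the two forming bonds have come 28% of their way at the transition state (early under 40%, late over 60%), which makes it early; the place on the way, in per cent of the stretch, is a second measure. The path runs in one stage.

Then come the same pairs again, C9 with C1 and N8 with C2. On the computed path, at 50% of the stretch of the path in which the bonds change, the electronic energy at B3LYP-D3(BJ)/def2-SVP in the gas phase is 16.2 kcal/mol above the complex of the two partners, with C9-C1 at 2.01 Å (bond order 0.56), N8-C2 at 2.09 Å (0.49). At 50% of that stretch the path is not yet at its end: the energy there lies 54.5 kcal/mol above the minimum at the product end of the path. The whole step comes out at a reaction energy of -38.3 kcal/mol between the minima at the two ends of the path, in electronic energy at B3LYP-D3(BJ)/def2-SVP in the gas phase.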